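`[RhH:5]<-1(<-[C-:4]#[O+])(<-[P](C(C)(C)C)(C(C)(C)C)C(C)(C)C)(<-[CH:3](=[CH2:2]1)[C@H](c1ccc(OC)cc1)CC(=O)c1ccc(cc1)OC)<-[C-]#[O+]`

At the far end of the drawing we put our marker on a methoxy group, cross its aryl ring to a ketone carbon, pass a methylene, reach a stereocentre carrying another methoxy-bearing aryl ring, and arrive at C3, which joins C2 in an alkene held side-on by Rh5. Here is the whole step: `[RhH:5]<-1(<-[C-:4]#[O+])(<-[P](C(C)(C)C)(C(C)(C)C)C(C)(C)C)(<-[CH:3](=[CH2:2]1)[C@H](c1ccc(OC)cc1)CC(=O)c1ccc(cc1)OC)<-[C-]#[O+]>>[Rh:5](<-[C-]#[O+])(<-[C-:4]#[O+])([C@H:3]([C@H](c1ccc(cc1)OC)CC(=O)c1ccc(cc1)OC)[CH3:2])<-[P](C(C)(C)C)(C(C)(C)C)C(C)(C)C`

The origin of energies and coordinates is OrbMol v2 (a neural network potential). The ligands of Rh5 at the start include tri-tert-butylphosphine and two carbon monoxide ligands, and H5 sits on the metal too. The step is a hydride shift from rhodium to the end carbon of a bound alkene. By the drawing, C2-H5 forms, and Rh5-H5 and Rh5-C2 break. At the start the alkene lies across the line from Rh5 to H5, so its turn is part of the climb.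

The forecaster, who saw a note on the starting form, the drawing and the kind of step and no number, pictured the alkene in the equatorial plane with the hydride roughly perpendicular to it, and reasoned that the C2-C3 axis had to turn by almost a right angle before H5 could reach C2. That turning gave up back-donation from a metal already drained by its carbon monoxide ligands, so the forecaster placed much of the cost there and merged the turn and the shift into one late-rising path. The hydride itself looked eager to move, which made the insertion proper cheap, and the very bulky phosphine seemed likely to help by relieving a crowded start as the coordination number fell. Against that, the forecaster noted that the branched path put Rh5 on C3, the carbon with the large substituent, and set a secondary, beta-branched alkyl against the tert-butyl groups at a real cost, with little help from the electron-rich aryl group. The sum came out as a middling barrier, a little above the usual value for such adducts. The forecaster took the step as mildly downhill or about neutral, with an alkyl forming, likely with an agostic contact from C2-H5, and therefore placed the saddle point fairly early along the hydrogen transfer, with Rh5-H5 stretched only a little and C2-H5 still long.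

Now we turn to the calculation. OrbMol v2 approximates ωB97M-V/def2-TZVPD; a small network taught at that level on similar steps corrected its electronic energies. Energies come next on the board. Energies are gas-phase electronic energy, measured from the starting minimum. Climbing from the start, we reach a saddle point 16.6 kcal/mol above the start. A single initial conformer underlies the barrier. The guess for the barrier, 13.0 kcal/mol, turned out 3.6 kcal/mol too low. The end minus the start is 0.7 kcal/mol, too little to call one the lower.

Then we write down the atoms. Rh5-H5 runs from 1.54 Å at the outset to 1.62 Å at the top, and the guess for Rh5-H5 in the transition structure, 1.65 Å, lay 0.03 Å too long. C2-H5 is 1.52 Å at the top and 1.09 Å at the finish; on C2-H5 in the transition state the forecaster gave 1.75 Å, which is 0.23 Å too long. At the top Rh5-C2 stands at 2.25 Å, and Rh5-C3 is 2.19 Å at the top. C3-C2 moves from 1.39 Å through 1.43 Å at the top to 1.54 Å. Rh5-C4 runs from 1.92 Å through 1.98 Å at the top to 1.87 Å. At the top the angle C3-Rh5-H5 comes to 75°. We leave a note in the corner of the board: one arrangement of the ligands was computed, and the electronic energies include no zero-point energy, while a hydrogen moves in this step.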